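Which bonds have to be made and which broken in `[CH:7]#[N+:1][S-:4].O=C(Oc1ccccc1)[CH:9]=[CH2:8]>>O=C(Oc1ccccc1)[C@@H:9]1[S:4][N:1]=[CH:7][CH2:8]1`? C7-C8 and S4-C9 have to be made. Nothing breaks outright: C7-N1 drops to a double bond, and C8-C9 drops to a single bond.

What does the three-atom partner bring? Its chain runs from C7, which carries one hydrogen, through N1 to S4. C7 is triply bonded to N1, N1 bears a formal positive charge, and S4 bears a formal negative one. Each end of the chain takes up a new bond, and N1, between them, takes up none.

What does the other partner bring? It is `[CH2:8]=[CH:9]C(=O)Oc1ccccc1`, the phenyl ester of acrylic acid. C8 is its methylene end, and C9 is the alkene carbon that carries the ester group. The ester group and its phenyl ring keep all their bonds as drawn.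

How do the ends pair up? C7 joins C8, and S4 joins C9. The carbon end of the chain thus meets the methylene end, and the sulfur end meets the carbon with the ester group.

What comes out? The product is `O=C(Oc1ccccc1)[C@H:9]1[CH2:8][CH:7]=[N:1][S:4]1`, and it holds a five-membered ring. Going round from C9, the ring passes through S4, N1, C7 and C8, then closes on C9. N1 stays bonded to S4 and has a double bond to C7, and the formal charges of the chain are gone. No hydrogen moves: C7 keeps its one, C8 its two and C9 its one. C9 is a stereocentre in the product as drawn, with the ester group on it.

How many steps does this take? C7-C8 and S4-C9 form in the same step, and at the saddle point of that step the ester carbonyl group is s-cis to the reacting C8-C9 double bond.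

No structure was relaxed in a solvent: each number there rests on single points at the gas-phase geometries and is set against the gas phase; energies are electronic, at B3LYP-D3(BJ)/def2-SVP, the barrier counted from the complex of the two partners; 0.5 kcal/mol or less counts as about the same. The calculation finds a barrier of 9.1 kcal/mol in the gas phase for this step.

The conductor-like model lowers the barrier by 0.4 kcal/mol in acetonitrile and lowers it by 0.2 kcal/mol in toluene: both count as about the same as in the gas phase. SMD lowers the barrier by 0.6 kcal/mol in acetonitrile and lowers it by 0.3 kcal/mol in toluene: the second counts as about the same as in the gas phase. The conductor-like model and SMD lie within 0.5 kcal/mol of each other in the barrier, for each solvent.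

Charges are IAO charges. As drawn, C7 is the hydrogen-bearing carbon of the chain, N1 its nitrogen, S4 its sulfur, C8 the methylene end of the alkene and C9 the alkene carbon with the ester group; C7-C8 and S4-C9 form at these atoms, C7-N1 drops to a double bond and C8-C9 drops to a single bond. The labelled atoms bear about as much charge, whatever its sign, at the transition state as at the reactant end of the path. In every 100 steps computed alike whose labelled atoms bear about as much charge, signs aside, at the transition state, acetonitrile in the conductor-like model lowers the barrier in 48, raises it in 17 and leaves it about the same in 35: this step belongs to the 35 with about the same barrier; in SMD acetonitrile lowers this step's barrier.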